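Here is the step `CO[B:8](OC)[CH2:1]/[CH:5]=[CH:2]/Cl.C[CH:4]=[O:7]>>CO[B:8](OC)[O:7][C@@H:4](C)[C@H:2](Cl)[CH:5]=[CH2:1]`: which bonds have to be made and broken, and what does each reacting atom carry?

Two bonds have to form, C2-C4 and B8-O7, and one has to break, C1-B8. The step drawn here, read from left to right, is an allylboration of an aldehyde. The boron partner is `CO[B:8]([CH2:1]/[CH:5]=[CH:2]/Cl)OC`: B8 carries two methoxy groups and the methylene carbon C1, C1 is joined to C5, and C5 is double-bonded to C2, which bears a chlorine and one hydrogen. The chlorine and C1 stand trans across that double bond as drawn. The aldehyde is `C[CH:4]=[O:7]`: its carbon C4 bears a methyl group and one hydrogen and is double-bonded to O7. C5-C1 rises to a double bond, while C2-C5 and O7-C4 each drop to a single bond. At the saddle point the reacting atoms form a ring of six atoms, and that ring is a boat. The product is `[CH2:1]=[CH:5][C@@H:2](Cl)[C@H:4](C)[O:7][B:8](OC)OC`: C2 and C4 are new stereocentres, C2 bearing the chlorine and a terminal vinyl group, C4 the methyl group and O7, and B8 now sits on O7 beside its two methoxy groups.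

Counted from the separated molecules: electronic energies, gas phase, geometries from B3LYP-D3(BJ)/def2-SVP throughout. This step's barrier is 7.6 kcal/mol at B3LYP-D3(BJ)/def2-SVP and 14.5 kcal/mol at B3LYP-D3(BJ)/def2-TZVP: it moves by +6.9 kcal/mol. Of its class 56 steps are computed alike: for them that move has a median of +6.6 kcal/mol, and eight of ten lie between +5.6 kcal/mol and +8.1 kcal/mol: this step lies inside that span. For a next step computed alike expect the barrier at B3LYP-D3(BJ)/def2-TZVP within 1.5 kcal/mol of its barrier at B3LYP-D3(BJ)/def2-SVP plus the class's median: it held in eight of ten or more of these steps. This step's own barriers, 7.6 kcal/mol at B3LYP-D3(BJ)/def2-SVP and 14.5 kcal/mol at B3LYP-D3(BJ)/def2-TZVP, differ by 6.9 kcal/mol; once the median is added the distance is 0.3 kcal/mol (the sum: 14.2 kcal/mol): within the allowance. This step belongs to the 56 steps counted.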